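`C/[C:5](C[NH:2][C:8]#N)=[N:7]\N`

The ring of atoms in which the bonds change has four members at the saddle point: N2, C5, N7 and C8. The reaction as drawn is `C/[C:5](C[NH:2][C:8]#N)=[N:7]\N>>C[C:5]1([N:7](N)[C:8]#N)C[NH:2]1`. Sorted by what happens to the bonds, this step stands with steps that start from one molecule, from a public data set, recomputed at one level, in which likewise two carbon-nitrogen bonds form, a carbon-nitrogen bond breaks and a carbon-nitrogen double bond becomes a single bond. Membership goes by the changing bonds and by which of them share an atom, not by what else the molecule bears; the largest member has 10 non-hydrogen atoms.

What stands at these four atoms in the reactant? The reactant is an open chain. C5 carries a methyl group and a methylene group, and a double bond joins it to N7. N7 bears an amino group. The methylene group leads to N2, which bears one hydrogen and the cyano group, whose carbon is C8.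

Which bonds change? N2 and C5 are linked through the methylene carbon in the reactant, and N2-C5 forms as a direct bond. N7-C8 forms between the nitrogen of the double bond and the cyano carbon. N2-C8 breaks. C5-N7 drops to a single bond.

What is new in the product? It is an aziridine: a ring of three atoms, made of C5, N2 and the methylene carbon. N7 now bears the amino group and the cyano group. C5 bears the methyl group and N7 beside its two ring bonds, and N2 bears its hydrogen.

In this class one molecule passes through the saddle point; its barriers here are measured from the minimum at the reactant end of the path, at B3LYP-D3(BJ)/def2-SVP, gas phase, on that level's own geometries and harmonic frequencies. Zero-point energy is what a molecule's vibrations keep at absolute zero; a barrier takes in its change from starting point to saddle point. The electronic barrier of this step, 78.6 kcal/mol, becomes 77.3 kcal/mol with zero-point energy: the correction amounts to -1.3 kcal/mol. Counted over 97 of the class's steps, the correction has a median of -1.9 kcal/mol; the middle four fifths reach from -3.4 kcal/mol to -1.0 kcal/mol; the step told here lies inside that range. A margin of 1.5 kcal/mol around the electronic barrier less 1.9 kcal/mol took in at least four in five of these steps: keep it for a further step. 78.6 kcal/mol less 1.9 kcal/mol leaves 76.7 kcal/mol; computed: 77.3 kcal/mol; the gap, 0.6 kcal/mol, lies inside the margin.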